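`COC(=O)c1ccc([CH2:9][CH2:8][O:4][CH:7]=[O:5])cc1>>COC(=O)c1ccc([CH:9]=[CH2:8])cc1.[O:4]=[CH:7][OH:5]`

`C[Si](C)(C)O[CH2:9][CH2:8][O:4][CH:7]=[O:5]>>C[Si](C)(C)O[CH:9]=[CH2:8].[O:4]=[CH:7][OH:5]`

Read from left to right, both reactions drawn here are of one class: each is an ester pyrolysis (syn elimination of an acid from a carboxylic or carbonic ester).

One group is swapped between the two structures: the group on C9. The 4-(methoxycarbonyl)phenyl member has a benzene ring bound to C9 through one ring carbon, and the ring carbon opposite that one carries a methyl ester. The trimethylsiloxy member has an oxygen bound to C9, and that oxygen carries a silicon with three methyl groups. C9 is itself a reacting atom, so the changed group sits directly on an atom that loses a bond.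

The rest of the reacting part is a formate ester in both molecules. C9 bears two hydrogens, one of them H9, and is joined to the methylene carbon C8. C8 is bound to O4, O4 to the formyl carbon C7, and C7 carries the carbonyl oxygen O5.

The bond changes are the same for both members: H9-O5 forms, H9-C9 breaks and C8-O4 breaks. C9-C8 rises to a double bond, O4-C7 rises to a double bond, and C7-O5 drops to a single bond. At the transition state the reacting atoms H9, O5, C7, O4, C8 and C9 form a ring of six atoms.

Each reaction gives two molecules. Formic acid is common to both, with the former H9 on O5. The other product has a double bond between C9 and C8 and keeps the changed group: the 4-(methoxycarbonyl)phenyl member gives a styrene that still carries its methyl ester, and the trimethylsiloxy member gives a silyl enol ether.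

Electronic energy and the level B3LYP-D3(BJ)/def2-SVP apply to every barrier here; the geometries come from the gas phase for both media; both members' barriers are counted from the reactant at its lowest located minimum; no lower barrier is named where the two lie within 1.0 kcal/mol.

The 4-(methoxycarbonyl)phenyl member's barrier stands at 45.1 kcal/mol and the trimethylsiloxy member's at 52.1 kcal/mol in the gas phase; the gap is 7.0 kcal/mol, and the lower barrier is the 4-(methoxycarbonyl)phenyl member's.

In a conductor-like polarizable continuum model of acetonitrile the barrier is 45.1 kcal/mol for the 4-(methoxycarbonyl)phenyl member and 51.1 kcal/mol for the trimethylsiloxy member, a gap of 6.0 kcal/mol with the 4-(methoxycarbonyl)phenyl member as the lower.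

The barriers move by 0.0 kcal/mol for the 4-(methoxycarbonyl)phenyl member and by -1.0 kcal/mol for the trimethylsiloxy member between the gas phase and the conductor-like model of acetonitrile; with its sign, as the trimethylsiloxy member's barrier less the 4-(methoxycarbonyl)phenyl member's, the gap reads +7.0 kcal/mol and then +6.0 kcal/mol: a move of 1.0 kcal/mol.

Among 195 counted pairs that 216 reactions of the class form, barriers move by 0.6 kcal/mol in the median, gaps by 0.6 kcal/mol, each taken without its sign; in eight of ten pairs the gap moves by 1.4 kcal/mol at most; where the gap is called in the gas phase, in 136 pairs, the order holds in the conductor-like model of acetonitrile in 129, turns in none and is too close to call in 7; the count takes in this pair too.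

For a further pair of this class, what the gap is in the gas phase serves as the estimate in the conductor-like model of acetonitrile, and eight of ten stay within 1.4 kcal/mol of that; the barriers themselves move no further in this class: 0.6 kcal/mol in the median against 0.6 kcal/mol; these numbers are on the change of medium alone, not on how true the continuum model is.

Here the gap moves by 1.0 kcal/mol, which is within the allowance of 1.4 kcal/mol; and the order stands: the lower barrier is the 4-(methoxycarbonyl)phenyl member's in the gas phase and in the conductor-like model of acetonitrile.

How often such an estimate holds was counted on some computed cases of the class; for further cases it may hold less often.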